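`C[CH:9]=[CH2:5].N#C[CH2:1][NH2:2]`

A cyano group and the amino nitrogen N2 sit on C1, and a methyl group sits on C9 of the double bond, in the step `C[CH:9]=[CH2:5].N#C[CH2:1][NH2:2]>>[H]/[N:2]=[CH:1]\C#N.C[CH2:9][CH3:5]`. In this step, as in every member of its class, two carbon-hydrogen bonds form, a carbon-hydrogen bond breaks, a hydrogen-nitrogen bond breaks, a carbon-nitrogen single bond becomes a double bond and a carbon-carbon double bond becomes a single bond; the members are steps that start from two molecules, all from a public data set and recomputed here. The sorting looks at the changing bonds and at which of them share an atom, at nothing beyond in the molecules; the members hold up to 10 non-hydrogen atoms. One reactant is propene, `[CH2:5]=[CH:9]C`, an alkene whose double bond joins C9, which bears one hydrogen, to the terminal methylene carbon C5. The other is aminoacetonitrile, `N#C[CH2:1][NH2:2]`, a nitrile whose methylene carbon C1 carries H1 and a further hydrogen, while N2 carries H2 and a further hydrogen. H1 and H2 sit on neighbouring atoms of this molecule. H1 goes to C9: H1-C1 breaks and C9-H1 forms. H2 goes to C5: H2-N2 breaks and C5-H2 forms. C1-N2 rises to a double bond and C9-C5 drops to a single bond. At the saddle point the reacting atoms form a ring of six atoms: C1, N2, H2, C5, C9 and H1. New in the products are the double bond of the imine `[H]/[N:2]=[CH:1]\C#N`, in which C1 and N2 each bear one hydrogen, and the two carbon-hydrogen bonds of propane, `C[CH2:9][CH3:5]`, in which C9 is a methylene carbon and C5 a methyl carbon. Gas phase, electronic energies, barriers from the separated molecules; the geometries come from B3LYP-D3(BJ)/def2-SVP. This step's barrier reads 38.9 kcal/mol at B3LYP/def2-SVP and 33.4 kcal/mol at B3LYP-D3(BJ)/def2-SVP, a move by -5.5 kcal/mol. In its class, 62 steps computed alike, the same change comes to -5.6 kcal/mol in the median and to between -6.9 kcal/mol and -4.6 kcal/mol in eight of ten: this step lies inside that span. Take the barrier at B3LYP/def2-SVP of a next step computed alike and add the median of its class; the barrier at B3LYP-D3(BJ)/def2-SVP should lie within 1.3 kcal/mol of that: the sum lay that near in eight of ten or more of the steps counted. This step's own barriers, 38.9 kcal/mol at B3LYP/def2-SVP and 33.4 kcal/mol at B3LYP-D3(BJ)/def2-SVP, differ by 5.5 kcal/mol; once the median is added the distance is 0.1 kcal/mol (the sum: 33.3 kcal/mol): within the allowance. This step is itself among the 62 steps counted.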